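`CC(=O)Oc1ccc([C:3]#[N+:8][S-:6])cc1.Br[C:7]#[CH:2]`

C3-C2 and S6-C7 have to be made, and the triple bonds C3-N8 and C2-C7 have to be given up, in `CC(=O)Oc1ccc([C:3]#[N+:8][S-:6])cc1.Br[C:7]#[CH:2]>>CC(=O)Oc1ccc(-[c:3]2[n:8][s:6][c:7](Br)[cH:2]2)cc1`. The step drawn here, read from left to right, is a 1,3-dipolar cycloaddition of a nitrile sulfide to an alkyne.

The nitrile sulfide, `CC(=O)Oc1ccc([C:3]#[N+:8][S-:6])cc1`, is built on a benzene ring with two groups para to each other. One is an acetate ester group, joined to the ring through its oxygen, and its bonds stay as drawn. The other is the nitrile sulfide unit. C3 is attached directly to the benzene ring and is triple-bonded to N8, which carries the formal plus charge. N8 is bonded in turn to S6, the end atom of the chain, which carries the formal minus charge.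

The partner, `[CH:2]#[C:7]Br`, is bromoacetylene, a two-carbon alkyne. C7 bears the bromine atom, C2 bears the hydrogen atom, and the triple bond C2-C7 joins them.

The labels fix how the two molecules pair up. C3 of the nitrile sulfide unit meets C2, the carbon with the hydrogen, and S6 meets C7, the carbon with the bromine. N8 and S6 stay bonded to each other, and every atom of both molecules is kept in the one product.

The product, `CC(=O)Oc1ccc(-[c:3]2[cH:2][c:7](Br)[s:6][n:8]2)cc1`, has a new five-membered ring made of C3, N8, S6, C7 and C2, with one nitrogen, one sulfur and three carbons. C3 now bears the benzene ring with its ester group, C7 bears the bromine atom and is bonded to S6, and C2 keeps its hydrogen atom between C3 and C7. The formal charges on N8 and S6 are gone as drawn.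

Geometries from B3LYP-D3(BJ)/def2-SVP; on them electronic energies in the gas phase, barriers from the separated molecules. This step's barrier reads 13.7 kcal/mol at M06-2X/def2-TZVP and 11.9 kcal/mol at ωB97M-V/def2-TZVP, a move by -1.8 kcal/mol. The 298 steps of its class computed alike show -1.8 kcal/mol in the median for that change, eight of ten between -2.5 kcal/mol and -1.2 kcal/mol: this step lies inside that span. A next step of this class computed alike: its barrier at M06-2X/def2-TZVP plus the class's median, give or take 0.7 kcal/mol, is what to expect at ωB97M-V/def2-TZVP: it held in eight of ten or more of these steps. For this step too the sum came within the allowance: 11.9 kcal/mol, 0.0 kcal/mol from its barrier at ωB97M-V/def2-TZVP.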